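At the reactant end of the path stands the acyl azide `CCC[C@@H](C)C(=O)N=[N+]=[N-]`, and a sceptic begins by asking what can be read from it alone. With labels, the whole change is `CCC[C@@H:3](C)[C:8](=O)[N:5]=[N+:2]=[N-:4]>>CCC[C@@H:3](C)[N:5]=[C:8]=O.[N:2]#[N:4]`. C3 carries a methyl group, a propyl chain and one hydrogen, and it is bonded to the carbonyl carbon C8. C8 is bonded to N5, the inner end of a chain of three nitrogens, N5, N2 and N4, in which N2 bears the formal positive charge and N4 the formal negative one.

Comparing the two ends of the reaction tells what must happen. Two bonds break, C3-C8 and N5-N2, and one forms, C3-N5, so the alkyl group headed by C3 moves from C8 to N5. C8-N5 rises to a double bond, and N2-N4 becomes the triple bond of dinitrogen. The drawings say nothing more. What has to be known is this: does the path stop anywhere between its two ends, where does its summit lie, how high is that summit, and do the bonds change together or one after the other?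

Each of these questions needs a yardstick. Energies are given in electronic energy at B3LYP-D3(BJ)/def2-SVP in the gas phase, unless something else is named, and a barrier is counted from the minimum at the reactant end of the path. For the bonds, the bond orders are of Wiberg's kind, in the IAO basis.

Take the shape of the path. In the calculation, the path has a single stage. Where, then, is the summit? On the computed path, the transition state comes at 23% of the stretch of the path in which the bonds change, and judged by how far the bond changes have come, the transition state is early.

How high does the molecule have to go? The calculation gives a barrier of 34.1 kcal/mol in electronic energy above the minimum at the reactant end of the path at B3LYP-D3(BJ)/def2-SVP in the gas phase. Beside it stands a barrier of 26.1 kcal/mol in electronic energy above the minimum at the reactant end of the path at ωB97M-V/def2-TZVP//B3LYP-D3(BJ)/def2-SVP in the gas phase.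

An energy alone says nothing about the atoms, so the molecule itself has to be inspected. N5 is the atom where one bond is lost and another forms, and the place to look is at its distances to C3 and N2, with C3-C8 beside them. 26% into the stretch of the path in which the bonds change, the electronic energy at B3LYP-D3(BJ)/def2-SVP in the gas phase stands at 33.8 kcal/mol above the minimum at the reactant end of the path; C3-N5 is 2.18 Å long (bond order 0.18), C3-C8 is 1.62 Å long (0.72), N5-N2 is 1.84 Å long (0.40).

The same three bonds deserve a second look further down the path, with the pair C3 and C8 the one to watch. 74% into that stretch the energy stands at -10.4 kcal/mol; C3-N5 is 1.73 Å long (bond order 0.71), C3-C8 is 2.03 Å long (0.14), N5-N2 is 2.54 Å long (0.01).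

That leaves the sequence, and two snapshots cannot settle it alone. What does the whole path say? For the bond to N2, N5-N2 is half changed at 16% of the stretch of the path in which the bonds change. Set against the other two bonds, along the path N5-N2 changes before C3-N5, and along the path N5-N2 changes before C3-C8.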